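`CC[C:7]1=[CH:9][CH:4]=[CH:1]C1.NC(=O)[CH:6]=[CH2:5]`

An ethyl group sits on C7 of the five-membered ring of `CC[C:7]1=[CH:9][CH:4]=[CH:1]C1`, and a ring methylene carbon links C7 to C1, which bears one hydrogen and no substituent. A carbamoyl group sits on C6 of `NC(=O)[CH:6]=[CH2:5]`, and its neighbour C5 is a methylene end. The step as drawn is `CC[C:7]1=[CH:9][CH:4]=[CH:1]C1.NC(=O)[CH:6]=[CH2:5]>>CC[C@@:7]12C[C@@H:1]([CH:4]=[CH:9]1)[CH2:5][C@@H:6]2C(N)=O`. C7-C6 forms and C1-C5 forms, so the ethyl-bearing carbon ends up bonded to the carbamoyl-bearing carbon. In the drawing, C7-C9 drops to a single bond, C4-C1 drops to a single bond, C6-C5 drops to a single bond, and C9-C4 rises to a double bond. The step drawn here, read from left to right, is a Diels-Alder reaction.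

The geometries come from B3LYP-D3(BJ)/def2-SVP in the gas phase: the saddle point and the minima on both sides were optimised there, and every other level named below is a single point on those structures. At the saddle point the reacting atoms form a ring of six atoms, in the exo form, s-cis at the carbonyl group on C6. How high is this saddle point at the level of the geometry? What does each single point give, and how far does each differ from that first number?

Unless something else is named, an energy here is an electronic energy at B3LYP-D3(BJ)/def2-SVP in the gas phase and a barrier is counted from the separated molecules. The saddle point carries a 5.9 kcal/mol barrier in electronic energy above the separated molecules at B3LYP-D3(BJ)/def2-SVP in the gas phase. A single point on those structures returns a 3.4 kcal/mol barrier in electronic energy above the separated molecules at PBE0-D3(BJ)/def2-SVP//B3LYP-D3(BJ)/def2-SVP in the gas phase. Two further single points share a basis set: one returns a 9.7 kcal/mol barrier in electronic energy above the separated molecules at M06-2X/6-311+G(d,p)//B3LYP-D3(BJ)/def2-SVP in the gas phase, the other a 12.1 kcal/mol barrier in electronic energy above the separated molecules at ωB97X-D/6-311+G(d,p)//B3LYP-D3(BJ)/def2-SVP in the gas phase. The remaining single point returns a 12.2 kcal/mol barrier in electronic energy above the separated molecules at ωB97M-V/def2-TZVP//B3LYP-D3(BJ)/def2-SVP in the gas phase.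

Now the two ends of the path. The step carries a reaction energy that comes to -28.5 kcal/mol in electronic energy between the separate, relaxed molecules of the two sides at B3LYP-D3(BJ)/def2-SVP in the gas phase. The single points, in the sequence used for the barriers, begin with a reaction energy that comes to -38.2 kcal/mol in electronic energy between the separate, relaxed molecules of the two sides at PBE0-D3(BJ)/def2-SVP//B3LYP-D3(BJ)/def2-SVP in the gas phase. Next stands a reaction energy that comes to -29.8 kcal/mol in electronic energy between the separate, relaxed molecules of the two sides at M06-2X/6-311+G(d,p)//B3LYP-D3(BJ)/def2-SVP in the gas phase. Then comes a reaction energy that comes to -30.4 kcal/mol in electronic energy between the separate, relaxed molecules of the two sides at ωB97X-D/6-311+G(d,p)//B3LYP-D3(BJ)/def2-SVP in the gas phase. The sequence closes with a reaction energy that comes to -30.3 kcal/mol in electronic energy between the separate, relaxed molecules of the two sides at ωB97M-V/def2-TZVP//B3LYP-D3(BJ)/def2-SVP in the gas phase.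

What remains is the shift of each barrier against the level of the geometry. In the same sequence, from B3LYP-D3(BJ)/def2-SVP to PBE0-D3(BJ)/def2-SVP//B3LYP-D3(BJ)/def2-SVP the barrier, counted from the separated molecules, falls by 2.5 kcal/mol; both barriers are in electronic energy in the gas phase. Next, from B3LYP-D3(BJ)/def2-SVP to M06-2X/6-311+G(d,p)//B3LYP-D3(BJ)/def2-SVP the barrier, counted from the separated molecules, rises by 3.8 kcal/mol; both barriers are in electronic energy in the gas phase. Then, from B3LYP-D3(BJ)/def2-SVP to ωB97X-D/6-311+G(d,p)//B3LYP-D3(BJ)/def2-SVP the barrier, counted from the separated molecules, rises by 6.2 kcal/mol; both barriers are in electronic energy in the gas phase. Finally, from B3LYP-D3(BJ)/def2-SVP to ωB97M-V/def2-TZVP//B3LYP-D3(BJ)/def2-SVP the barrier, counted from the separated molecules, rises by 6.3 kcal/mol; both barriers are in electronic energy in the gas phase.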